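In the azide `[N-:6]=[N+:9]=[N:1]c1ccc(Cl)cc1` the chlorophenyl ring sits on N1, N9 is the central nitrogen and N6 is the free end of the chain. In the alkyne `[CH:7]#[C:3]CC(F)(F)F` C7 is the terminal carbon, and C3 carries a methylene group that bears the trifluoromethyl group. The reaction as drawn is `Clc1ccc([N:1]=[N+:9]=[N-:6])cc1.FC(F)(F)C[C:3]#[CH:7]>>FC(F)(F)C[c:3]1[n:6][n:9][n:1](-c2ccc(Cl)cc2)[cH:7]1`. Two bonds form, N1-C7 and N6-C3, and a triazole ring closes. The second member has the same azide and the alkyne `[CH:7]#[C:3]COC(F)(F)F`, where an oxygen stands between the methylene group and the trifluoromethyl unit to give the trifluoromethoxy group. Neither reacting carbon carries the change; it sits further off, with the methylene carbon between the group and C3.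

From the structures, the forecaster reasoned that either group would act on C3 and C7 only inductively, through the saturated carbon. It expected withdrawing groups on the alkyne to lower the barrier somewhat. The forecaster thought that the oxygen would add a second electronegative link. It reasoned that the trifluoromethoxy group would pull electron density from the methylene carbon more strongly than the trifluoromethyl group. The forecaster assumed that neither group could conjugate with the triple bond. The forecaster expected the trifluoromethoxy member to have the slightly lower barrier. It concluded that the two barriers would come out about the same.

Unless something else is named, an energy here is an electronic energy at ωB97M-V/def2-TZVP on geometries from B3LYP-D3(BJ)/def2-SVP in the gas phase and a barrier is counted from the separated molecules. On the two barriers, the blind forecast that the two barriers would come out about the same does not hold: the barrier in electronic energy above the separated molecules at ωB97M-V/def2-TZVP//B3LYP-D3(BJ)/def2-SVP in the gas phase for the trifluoromethoxy member, 18.0 kcal/mol, is lower than that for the trifluoromethyl member, 19.2 kcal/mol. In the calculation, the barrier in electronic energy above the separated molecules at ωB97M-V/def2-TZVP//B3LYP-D3(BJ)/def2-SVP in the gas phase of the trifluoromethyl member lies 1.2 kcal/mol above that of the trifluoromethoxy member. As for the size of this gap, the blind forecast of 0.4 kcal/mol for the gap between the two barriers in electronic energy above the separated molecules at ωB97M-V/def2-TZVP//B3LYP-D3(BJ)/def2-SVP in the gas phase came out 0.8 kcal/mol too small.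

Now the transition states. The changed group stands on the side of C3. The bond to ask about next is N6-C3, then N1-C7. The bond orders are of Wiberg's kind, in the IAO basis and the charges are IAO charges, at B3LYP-D3(BJ)/def2-SVP. In the optimised structure of the trifluoromethoxy member, N1-C7 at the transition state of the trifluoromethoxy member, 2.19 Å, and N6-C3, 2.19 Å, are about the same. For the progress of these bonds, N1-C7 and N6-C3 are about equally far along at the transition state of the trifluoromethoxy member. The other member gives this account: at the transition state of the trifluoromethyl member, N6-C3 and N1-C7 are about equally far along. Set side by side, the two members are about the same in the N1-C7 distance, the N6-C3 distance, the charge on N1, the charge on N6, the charge on C7 and the charge on C3, all at the transition state. Along the path, the transition state is early in both members. The step ends at the two triazoles, and the reaction energy in electronic energy between the separate, relaxed molecules of the two sides at ωB97M-V/def2-TZVP//B3LYP-D3(BJ)/def2-SVP in the gas phase for the trifluoromethoxy member, -74.5 kcal/mol, and that for the trifluoromethyl member, -73.7 kcal/mol, are about the same. The barriers can also be read on the method used for the geometries: the barrier in electronic energy above the separated molecules at B3LYP-D3(BJ)/def2-SVP in the gas phase for the trifluoromethoxy member, 12.2 kcal/mol, is lower than that for the trifluoromethyl member, 13.6 kcal/mol.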